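In the step `[CH2:3]=[O+:7][O-:2].O=C1CC[CH:4]=[C:5]1Br>>O=C1CC[C@@H:4]2[O:2][O:7][CH2:3][C@:5]12Br`, a bromine atom sits on C5 of the alkene and the ring ketone carbon stands next to C5, whereas C4 carries a hydrogen atom and is bonded to a ring methylene group. The step drawn here, read from left to right, is a 1,3-dipolar cycloaddition of a carbonyl oxide to an alkene. Two molecules stand on the left. The first, `[CH2:3]=[O+:7][O-:2]`, is a chain of three atoms: the methylene carbon C3 is double-bonded to O7, which bears a formal positive charge, and O7 is singly bonded to the terminal oxygen O2, which bears a formal negative charge. The second, `O=C1CC[CH:4]=[C:5]1Br`, is a five-membered ring ketone whose ring holds the carbonyl carbon, two methylene carbons, C4 and C5, with a double bond between C4 and C5. One molecule stands on the right: `O=C1CC[C@@H:4]2[O:2][O:7][CH2:3][C@:5]12Br`, a bicyclic bromo ketone. Two bonds are new on the product side: C3-C5 forms and O2-C4 forms. C3-O7 drops to a single bond, and C5-C4 drops to a single bond. The new five-membered ring consists of C3, O7, O2, C4 and C5 and shares C5-C4 with the ketone ring. The product is drawn with no formal charges, and C4 and C5 are drawn as stereocentres. Both levels are run on one set of geometries, from B3LYP-D3(BJ)/def2-SVP; a reaction energy is the difference between the separate, relaxed molecules of the two sides; all energies are electronic energies in the gas phase. This step's reaction energy is -63.7 kcal/mol at B3LYP-D3(BJ)/def2-SVP and -67.2 kcal/mol at ωB97M-V/def2-TZVP, a shift of -3.5 kcal/mol. In this class, with 241 steps counted, the same change of level shifts the reaction energy by -4.2 kcal/mol in the median, by -5.1 kcal/mol to -3.0 kcal/mol in eight of ten; this step, one of those counted, lies inside that span. With a further step of this class in hand, its reaction energy at B3LYP-D3(BJ)/def2-SVP less 4.2 kcal/mol stands for the one at ωB97M-V/def2-TZVP, with a margin of 1.2 kcal/mol, that span's farthest reach from its median; it is the shift's spread that the margin measures: how near either level comes to the true value is another matter. For this step the rule yields -63.7 kcal/mol less 4.2 kcal/mol, that is -67.9 kcal/mol; the value computed at ωB97M-V/def2-TZVP is -67.2 kcal/mol, a gap of 0.7 kcal/mol, inside the margin.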